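Let us begin with what the forecaster had in front of it: the two structures, the bonds that change, the level, the medium and the questions asked. It had no number of the calculation. Try to look at the case with the same blindfold on.

The step drawn here, read from left to right, is a 1,3-dipolar cycloaddition of a diazo compound to an alkene. Partner A is `C[CH:2]=[N+:6]=[N-:3]`, which bears C2, N3 and N6, and partner B is `COC(=O)C1=CC(=O)[CH:5]=[CH:8]C1=O`, which bears C5 and C8.

What can you read off the drawing? In partner A the carbon end, C2, bears a methyl group and is joined to N6, the central nitrogen with the formal plus charge. N6 is joined in turn to N3, the terminal nitrogen with the formal minus charge. Partner B is a six-membered ring with two ketone carbonyls. C5 and C8 share a double bond, and each of them stands next to a carbonyl carbon. The ester group sits on the ring's other double bond.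

Which bonds have to change? C2-C5 forms and N3-C8 forms, and these close a five-membered ring of C2, N6, N3, C8 and C5, fused to the old six-membered ring. C2-N6 drops to a single bond, and C5-C8 drops to a single bond.

So what would a blind reader make of all this? The forecaster reasoned that the two carbonyls and the ester group left partner B strongly electron-poor. It judged partner A an electron-rich dipole with its nucleophilic site at C2. It reasoned that N3 was the weaker nucleophile and that closure at C8 would trail. The forecaster expected C2-C5 to be clearly shorter than N3-C8 at the transition state, and it guessed a figure for each. The forecaster reasoned that this electronic match should keep the intrinsic barrier down, and it guessed a figure for the free-energy climb above the complex. The forecaster concluded that a strongly exergonic step should have a reactant-like transition state with long forming bonds. That transition state should be early, in the forecaster's view.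

Now leave the drawing and turn to the calculation. Start at the saddle point itself. The optimised structure carries a single imaginary frequency of 378i cm-1, and along the path the bonds change in one stage.

How long is the new carbon-carbon contact there? You find C2-C5 measuring 2.16 Å at the transition state. The forecast of 2.22 Å for C2-C5 came out 0.06 Å too long, which counts as a hit.

And the contact from nitrogen to carbon? Here the structure has N3-C8 measuring 2.32 Å. The forecast of 2.62 Å for N3-C8 came out 0.30 Å too long.

Now go to the other end of the path, where you meet C2-C5 measuring 1.56 Å at the product end of the path and N3-C8 measuring 1.51 Å.

What moves as the system crosses the saddle point? Of the stretching of the two forming bonds in the imaginary mode, C2-C5 makes up 65%.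

Lengths are one measure, electrons another. For the next stretch, by bond order is meant the Wiberg bond order in the IAO basis, by charge the IAO charge, at B3LYP-D3(BJ)/def2-SVP. The two new contacts show a C2-C5 bond order of 0.38 at the transition state and an N3-C8 bond order of 0.27. The three older bonds show a C2-N6 bond order of 1.25, a C5-C8 bond order of 1.44 and an N6-N3 bond order of 2.31. Counted as progress, C2-C5 has made 40% of its change in bond order, and N3-C8 has made 28% of its change in bond order. On average the two forming bonds stand at 34% of their change in bond order, with a synchronicity of 0.83 at the transition state.

Where does that place the saddle point along the path? The blind forecast that the transition state would be early holds: the transition state is early.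

What about charge passing between the molecules? Partner A has given up 0.24 e of charge at the transition state, and partner B has taken up 0.24 e of charge at the transition state. Look at the atoms one by one. The two carbons of partner B begin with a charge of -0.17 e on C5 at the reactant end of the path and a charge of -0.14 e on C8. They go on to carry a charge of -0.18 e on C5 at the transition state and a charge of -0.21 e on C8. The two ends of partner A begin with a charge of -0.19 e on C2 at the reactant end of the path and a charge of -0.13 e on N3. They go on to carry a charge of -0.08 e on C2 at the transition state and a charge of -0.05 e on N3.

That brings you to the energies. What follows is free energy (harmonic, 1 atm) at ωB97M-V/def2-TZVP on geometries from B3LYP-D3(BJ)/def2-SVP in the gas phase wherever nothing else is named, with each barrier counted from the complex of the two partners. Take the orbitals to begin with. One molecule has the HOMO of partner A at -5.7 eV at B3LYP-D3(BJ)/def2-SVP and the LUMO of partner A at -1.2 eV at B3LYP-D3(BJ)/def2-SVP. The other has the HOMO of partner B at -7.5 eV at B3LYP-D3(BJ)/def2-SVP and the LUMO of partner B at -3.9 eV at B3LYP-D3(BJ)/def2-SVP. Pair them across the two molecules, and the gap from the HOMO of partner B to the LUMO of partner A at B3LYP-D3(BJ)/def2-SVP, 6.3 eV, is larger than the gap from the HOMO of partner A to the LUMO of partner B at B3LYP-D3(BJ)/def2-SVP, 1.8 eV.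

What about the step as a whole? You have a reaction energy of -23.0 kcal/mol in free energy (harmonic, 1 atm) between the minima at the two ends of the path at ωB97M-V/def2-TZVP//B3LYP-D3(BJ)/def2-SVP in the gas phase.

And how high is the climb to the saddle point? On the geometries optimised at B3LYP-D3(BJ)/def2-SVP, the saddle point's and those of the minima on both sides, the barrier in free energy (harmonic, 1 atm) above the complex of the two partners in the gas phase comes to 14.2 kcal/mol at B3LYP-D3(BJ)/def2-SVP, 13.0 kcal/mol at B3LYP-D3(BJ)/6-31G(d), 14.8 kcal/mol at M06-2X/6-31G(d), 15.8 kcal/mol at M06-2X/def2-TZVP and 13.8 kcal/mol at ωB97M-V/def2-TZVP. The blind forecast of 15.0 kcal/mol for the barrier in free energy (harmonic, 1 atm) above the complex of the two partners at ωB97M-V/def2-TZVP//B3LYP-D3(BJ)/def2-SVP in the gas phase came out 1.2 kcal/mol too high, which counts as a hit.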